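The question is which bonds change in the step `CC(=O)c1c[n:2][c:1]([N:6]=[N+:4]=[N-:9])s1>>CC(=O)c1c[n:2]2[c:1](s1)[n:6][n:4][n:9]2`, and what sits at the reacting atoms. The step drawn here, read from left to right, is an azide-tetrazole ring closure.

C1 carries the azide group through N6 and stands between N2 and the ring sulfur. The other neighbour of N2 is a ring carbon bearing hydrogen. The azide chain runs from N6 through N4 to N9, with a formal positive charge on N4 and a formal negative charge on N9. An acetyl group sits on the remaining ring carbon, the second neighbour of the sulfur. The reactant `CC(=O)c1c[n:2][c:1]([N:6]=[N+:4]=[N-:9])s1` is a thiazole: one five-membered ring of three carbons, one nitrogen and one sulfur, bearing an open azide chain. The product `CC(=O)c1c[n:2]2[n:9][n:4][n:6][c:1]2s1` has two five-membered rings that share one edge, and the new ring is a tetrazole of one carbon and four nitrogens. The bond N2-N9 forms and closes that ring; it is the one new connection between atoms, and no connection is gone. N2-C1, drawn double in the reactant ring, drops to a single bond and becomes the shared edge. C1-N6 rises to a double bond, and N6-N4 drops to a single bond. The product carries no formal charges, and N2 has bonds to C1, N9 and the ring carbon bearing hydrogen.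

Reaction energies are differences between the reactant and the product, each at its lowest located minimum; the energies are electronic, in the gas phase; the two levels differ in how the energy is computed, not in the structures: the geometries are those of B3LYP-D3(BJ)/def2-SVP. This step's reaction energy is 4.2 kcal/mol at M06-2X/def2-TZVP and 1.3 kcal/mol at ωB97M-V/def2-TZVP; the shift is -2.9 kcal/mol. Within the class, over 401 counted steps, the median shift is -2.4 kcal/mol and eight of ten fall between -2.9 kcal/mol and -2.2 kcal/mol; this step is among those counted and lies at the lower end of that span. Given a further step of the class, its reaction energy at M06-2X/def2-TZVP less 2.4 kcal/mol stands for the one at ωB97M-V/def2-TZVP, allowing 0.5 kcal/mol, that span's farthest reach from its median; the margin tells how well the one level can stand in for the other in this class, not how accurate either is. On this step: 4.2 kcal/mol less 2.4 kcal/mol gives 1.8 kcal/mol; the value computed at ωB97M-V/def2-TZVP is 1.3 kcal/mol, a gap of 0.5 kcal/mol, inside the margin.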